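Tetrazole notes, for later use. The forecaster thought of the ring on seeing this reaction: `C[n:1]1[n:8][n:7][c:4](-c2ccco2)[n:5]1>>C[N-:1][N+:5]#[C:4]c1ccco1.[N:8]#[N:7]`.

What the drawing says, plainly. The ring on the left has five members, N1, N8, N7, C4 and N5, and N5 closes back onto N1. A methyl group sits on N1 and a furyl group sits on C4. The furan ring stays as it is from left to right, and so does the methyl group. As drawn, from left to right, this step is a loss of dinitrogen from a 2,5-disubstituted tetrazole to a nitrile imine. Two bonds break as drawn, C4-N7 and N1-N8. The right side is two separate molecules, `C[N-:1][N+:5]#[C:4]c1ccco1` and `[N:8]#[N:7]`. In the first of these, N1 bears the formal negative charge, N5 bears the formal positive charge, and N5 is triple-bonded to C4. The second holds N8 and N7.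

Now the reasoning from the structures alone. The forecaster reasoned that opening this ring should cost a good deal of electronic energy. It argued that dinitrogen would be the main gain on the product side. It thought that the other product would be a reactive species with little stabilisation of its own. The furyl and methyl groups were each expected to lower the climb slightly relative to a bare tetrazole. The forecaster concluded with a single figure for the barrier.

On the geometry, the carbon-nitrogen bond was expected to stretch further, since the carbon end would gain from the furyl ring and the new triple bond would grow from the carbon side. The nitrogen-nitrogen bond at the methylated nitrogen should trail it. The forecaster assigned one length to each of these two bonds. It pictured both stretched beyond bonding range with the dinitrogen fragment still present, and it judged that transition state to be central.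

On to the calculation, energies before geometry. The convention for everything from here on: unless something else is named, an energy here is an electronic energy at M06-2X/def2-TZVP on geometries from B3LYP-D3(BJ)/def2-SVP in the gas phase, and a barrier is counted from the reactant at its lowest located minimum. Across the whole step the calculation lands on a reaction energy of 22.1 kcal/mol in electronic energy between the separate, relaxed molecules of the two sides at M06-2X/def2-TZVP//B3LYP-D3(BJ)/def2-SVP in the gas phase.

How high is the saddle point above the start? With the saddle point and the minima on both sides kept as optimised at B3LYP-D3(BJ)/def2-SVP, the barrier in electronic energy above the reactant at its lowest located minimum in the gas phase comes to 43.7 kcal/mol at B3LYP-D3(BJ)/def2-SVP, 50.1 kcal/mol at M06-2X/6-311+G(d,p), 51.3 kcal/mol at ωB97M-V/def2-TZVP, 51.0 kcal/mol at ωB97X-D/6-311+G(d,p) and 50.6 kcal/mol at M06-2X/def2-TZVP. The blind forecast of 41.0 kcal/mol for the barrier in electronic energy above the reactant at its lowest located minimum at M06-2X/def2-TZVP//B3LYP-D3(BJ)/def2-SVP in the gas phase lies 9.6 kcal/mol under the calculated value.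

What does the saddle point look like? The optimised structure has a single imaginary frequency of 435i cm-1. The path has a single stage. Of the stretching of the two breaking bonds in the imaginary mode, C4-N7 makes up 77%. Of the stretching of the two breaking bonds in the imaginary mode, N1-N8 makes up 23%.

Take the two breaking bonds one at a time. The carbon-nitrogen one goes from C4-N7 at 1.36 Å at the reactant end of the path to C4-N7 at 1.81 Å at the transition state. The forecast of 2.10 Å for C4-N7 is 0.29 Å longer than the calculated value. The computed path takes the other bond from N1-N8 at 1.33 Å at the reactant end of the path to N1-N8 at 2.10 Å at the transition state. The forecast of 1.95 Å for N1-N8 is 0.15 Å shorter than the calculated value and counts as a hit. The forecast that C4-N7 would stretch further does not hold, however: N1-N8 is the more stretched of the two at the transition state.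

Lengths alone leave the electronic side open, so bond orders and charges are worth writing down. By bond order is meant the Wiberg bond order in the IAO basis, by charge the IAO charge, at B3LYP-D3(BJ)/def2-SVP. The two breaking bonds carry a C4-N7 bond order of 0.53 at the transition state and an N1-N8 bond order of 0.37. The atoms that stay in the chain carry a C4-N5 bond order of 1.82 and an N5-N1 bond order of 1.43. The leaving pair shows an N8-N7 bond order of 2.48.

Now the charges, taken atom by atom for the atoms of the two breaking bonds. N1 moves from a charge of 0.15 e on N1 at the reactant end of the path to a charge of -0.15 e on N1 at the transition state. On the carbon side, the values run from a charge of 0.16 e on C4 at the reactant end of the path to a charge of 0.08 e on C4 at the transition state. The nitrogen bonded to N1 goes from a charge of -0.10 e on N8 at the reactant end of the path to a charge of -0.06 e on N8 at the transition state. Its neighbour in the leaving pair goes from a charge of -0.22 e on N7 at the reactant end of the path to a charge of -0.07 e on N7 at the transition state.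

How far have the two breaking bonds come? C4-N7 has made 60% of its change in bond order. N1-N8 has made 72% of its change in bond order. On average the two breaking bonds stand at 66% of their change in bond order. The calculation also assigns a synchronicity of 0.91 at the transition state. On the look of the saddle point as a whole, the blind forecast that the transition state would be central does not hold: the transition state is late.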